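Start with what sits on the reacting atoms. In `[CH2:4]=[N+:8]([O-:3])C1CC1` the nitrogen N8 carries a cyclopropyl group and the formal positive charge, C4 is a bare methylene end, and O3 carries the formal negative charge. In `C[C:9]#[C:7]c1cccnc1` the alkyne carbon C9 bears a methyl group and C7 bears the pyridine ring. The whole step as drawn is `C1CC1[N+:8](=[CH2:4])[O-:3].C[C:9]#[C:7]c1cccnc1>>C[C:9]1=[C:7](c2cccnc2)[O:3][N:8](C2CC2)[CH2:4]1`.

The step drawn here, read from left to right, is a 1,3-dipolar cycloaddition of a nitrone to an alkyne.

Two bonds form, C4-C9 and O3-C7, and a ring of five atoms closes. From the structures one would expect a barrier above that of a comparable alkene, because the linear alkyne should have to bend and its pi bond should be stiffer. The forecaster reasoned that substituents on both alkyne carbons would add to the barrier, and that the methyl group would raise it slightly. The cyclopropyl group should have little effect. The forecaster expected an exothermic step, because two new single bonds and a conjugated double bond should replace the triple bond and the nitrone pi system.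

Now for figures: unless something else is named, an energy here is an electronic energy at ωB97M-V/def2-TZVP on geometries from B3LYP-D3(BJ)/def2-SVP in the gas phase and a barrier is counted from the separated molecules. The calculation arrives at a 14.8 kcal/mol barrier at ωB97M-V/def2-TZVP//B3LYP-D3(BJ)/def2-SVP in the gas phase, in electronic energy, above the separated molecules. The blind forecast of 17.0 kcal/mol for the barrier in electronic energy above the separated molecules at ωB97M-V/def2-TZVP//B3LYP-D3(BJ)/def2-SVP in the gas phase lies 2.2 kcal/mol over the calculated value.

That same saddle point can be quoted in other currencies. With zero-point energy counted, the figure becomes a 15.8 kcal/mol barrier at ωB97M-V/def2-TZVP//B3LYP-D3(BJ)/def2-SVP in the gas phase, in electronic energy with zero-point energy, above the separated molecules. The enthalpy of activation is the heat content of the saddle point minus the heat content of the starting molecules. In enthalpy the step shows a 15.4 kcal/mol barrier at ωB97M-V/def2-TZVP//B3LYP-D3(BJ)/def2-SVP in the gas phase, in enthalpy, above the separated molecules. Free energy brings a 28.9 kcal/mol barrier at ωB97M-V/def2-TZVP//B3LYP-D3(BJ)/def2-SVP in the gas phase, in free energy (harmonic, 1 atm), above the separated molecules. The Grimme handling of the low modes gives a 29.6 kcal/mol barrier at ωB97M-V/def2-TZVP//B3LYP-D3(BJ)/def2-SVP in the gas phase, in free energy (low modes after Grimme, 1 atm), above the separated molecules. A change of standard state gives a 27.0 kcal/mol barrier at ωB97M-V/def2-TZVP//B3LYP-D3(BJ)/def2-SVP in the gas phase, in free energy (harmonic, 1 M), above the separated molecules and a 27.7 kcal/mol barrier at ωB97M-V/def2-TZVP//B3LYP-D3(BJ)/def2-SVP in the gas phase, in free energy (low modes after Grimme, 1 M), above the separated molecules.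

Next, keep the structures and change the method. Level after level on the same structures (the saddle point and the minima on both sides, from B3LYP-D3(BJ)/def2-SVP), the barrier in electronic energy above the separated molecules in the gas phase reads 9.3 kcal/mol at B3LYP-D3(BJ)/def2-SVP, 8.1 kcal/mol at PBE0-D3(BJ)/def2-SVP, 14.7 kcal/mol at ωB97X-D/6-311+G(d,p), 12.2 kcal/mol at ωB97X-D/def2-SVP and 14.8 kcal/mol at ωB97M-V/def2-TZVP. Starting from the method behind the geometries, from B3LYP-D3(BJ)/def2-SVP to PBE0-D3(BJ)/def2-SVP//B3LYP-D3(BJ)/def2-SVP the barrier, counted from the separated molecules, falls by 1.2 kcal/mol; both barriers are in electronic energy in the gas phase. The next comparison is this one: from B3LYP-D3(BJ)/def2-SVP to ωB97X-D/def2-SVP//B3LYP-D3(BJ)/def2-SVP the barrier, counted from the separated molecules, rises by 2.9 kcal/mol; both barriers are in electronic energy in the gas phase. The third runs the same way: from B3LYP-D3(BJ)/def2-SVP to ωB97X-D/6-311+G(d,p)//B3LYP-D3(BJ)/def2-SVP the barrier, counted from the separated molecules, rises by 5.4 kcal/mol; both barriers are in electronic energy in the gas phase.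

Solvent comes last, with two continuum models for each of two solvents. At B3LYP-D3(BJ)/def2-SVP, in electronic energy, a conductor-like polarizable continuum model of toluene in place of the gas phase raises the barrier, counted from the separated molecules, by 1.4 kcal/mol, and at B3LYP-D3(BJ)/def2-SVP, in electronic energy, the SMD (solvation model based on density) continuum model of toluene in place of the gas phase raises the barrier, counted from the separated molecules, by 2.1 kcal/mol. For the second solvent, at B3LYP-D3(BJ)/def2-SVP, in electronic energy, a conductor-like polarizable continuum model of acetonitrile in place of the gas phase raises the barrier, counted from the separated molecules, by 2.5 kcal/mol, and at B3LYP-D3(BJ)/def2-SVP, in electronic energy, the SMD (solvation model based on density) continuum model of acetonitrile in place of the gas phase raises the barrier, counted from the separated molecules, by 2.3 kcal/mol.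

So to where the step leads. The step has a reaction energy of -36.1 kcal/mol at B3LYP-D3(BJ)/def2-SVP in the gas phase, in electronic energy, between the minima at the two ends of the path. The path also carries a reaction energy of -40.1 kcal/mol at ωB97M-V/def2-TZVP//B3LYP-D3(BJ)/def2-SVP in the gas phase, in electronic energy, between the minima at the two ends of the path. The calculation adds a reaction energy of -49.1 kcal/mol at ωB97M-V/def2-TZVP//B3LYP-D3(BJ)/def2-SVP in the gas phase, in electronic energy, between the separate, relaxed molecules of the two sides. The blind forecast of -45.0 kcal/mol for the reaction energy in electronic energy between the separate, relaxed molecules of the two sides at ωB97M-V/def2-TZVP//B3LYP-D3(BJ)/def2-SVP in the gas phase lies 4.1 kcal/mol over the calculated value.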